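`CC(C)(C=O)[c:5]1[n:2][s:9][c:6](=O)[o:8]1>>CC(C)(C=O)[C:5]#[N+:2][S-:9].O=[C:6]=[O:8]`

`CCC(=O)C(C)(C)[c:5]1[n:2][s:9][c:6](=O)[o:8]1>>CCC(=O)C(C)(C)[C:5]#[N+:2][S-:9].O=[C:6]=[O:8]`

Each of the two reactions drawn here, read from left to right, is a loss of carbon dioxide from a 1,3,4-oxathiazol-2-one to a nitrile sulfide.

What stays the same in the formyl member and the propanoyl member is the ring and everything that happens to it. Each molecule is built on a five-membered ring of two carbons, one nitrogen, one sulfur and one oxygen. Going round it, C5 is bonded to N2, N2 to S9, S9 to C6, C6 to O8, and O8 back to C5, and C6 also carries a carbonyl oxygen outside the ring. Two bonds break, C5-O8 and S9-C6, and no new bond forms between separate atoms. C6-O8 rises to a double bond, and C6 leaves with O8 and its carbonyl oxygen as carbon dioxide. C5-N2 becomes the triple bond of the nitrile sulfide, a chain of C5, N2 and S9 with a formal plus charge on N2 and a formal minus charge on S9. In both members C5 carries a carbon with two methyl groups, and that carbon also holds the one group that differs: formyl in the formyl member, propanoyl in the propanoyl member. The carbonyl carbon of that group lies two bonds from C5. It sits on no reacting atom and next to none, and it comes through untouched on the nitrile sulfide.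

Each structure is the one optimised in the gas phase, with the solvent model added by a single-point calculation; at 1.0 kcal/mol or less a gap counts as too close to call; all barriers here are electronic energies from one level, B3LYP-D3(BJ)/def2-SVP; the zero of both barriers is the reactant at its lowest located minimum.

The formyl member's barrier stands at 33.1 kcal/mol and the propanoyl member's at 31.9 kcal/mol in the gas phase; the propanoyl member's is the lower by 1.2 kcal/mol.

For the formyl member the barrier in a conductor-like polarizable continuum model of toluene is 32.7 kcal/mol, for the propanoyl member it is 31.2 kcal/mol: the propanoyl member has the lower barrier, by 1.5 kcal/mol.

Between the gas phase and the conductor-like model of toluene the two barriers move by -0.4 kcal/mol (the formyl member) and -0.7 kcal/mol (the propanoyl member); the propanoyl member's barrier less the formyl member's makes a gap of -1.2 kcal/mol before the change and of -1.5 kcal/mol after, a move of 0.3 kcal/mol.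

Across 189 counted pairs of 157 reactions in this class, the same change of medium moves a barrier by 0.5 kcal/mol in the median and a pair's gap by 0.3 kcal/mol, sizes without sign; eight of ten gaps move by 0.6 kcal/mol or less; of the 73 pairs whose gap is called in the gas phase, the order in the conductor-like model of toluene is the same in 63, the reverse in none and too close to call in 10; the count takes in this pair too.

When a further pair of the class is taken up, the estimate of the gap in the conductor-like model of toluene is the gap in the gas phase, to within 0.6 kcal/mol in eight cases of ten; a single barrier moves further, though by less than twice as much: 0.5 kcal/mol in the median against 0.3 kcal/mol; none of these numbers says how accurate the continuum model is.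

This pair's own move of the gap, 0.3 kcal/mol, lies within the 0.6 kcal/mol that covers eight cases of ten; the propanoyl member has the lower barrier in the gas phase and in the conductor-like model of toluene alike: the order holds.

How often such an estimate holds was counted on some computed cases of the class; for further cases it may hold less often.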